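What stood in front of the forecaster, and what stayed hidden from it? In front of it stood the structures and the bonds that change: `CC(C)CC[c:9]1[n:2][n:1][n:7](C)[n:5]1>>CC(C)CC[C:9]#[N+:5][N-:7]C.[N:2]#[N:1]`. Hidden from it stood every energy, every distance and every bond order of the calculation.

What can be read from the drawing alone? The reactant is a five-membered ring of one carbon and four nitrogens. The carbon is C9, and it carries a branched alkyl chain. Going round the ring from C9 one meets N2, N1, N7 and N5, and N7 carries a methyl group. Two bonds must break, C9-N2 and N7-N1. N1 and N2 leave as dinitrogen, and C9, N5 and N7 stay joined as an open chain. As drawn, from left to right, this step is a loss of dinitrogen from a 2-substituted tetrazole to a nitrile imine.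

What would somebody make of the energy from this drawing alone? The forecaster reasoned that opening the ring would cost its stabilization. It argued that the nitrile imine should be a high-energy dipole, even with dinitrogen as a very stable fragment. The forecaster concluded that the products should lie above the reactant, and that the barrier should exceed that gap.

What would the saddle point look like? The forecaster reasoned that an endothermic step should have a transition state resembling the products. It concluded that the saddle point should lie late. The forecaster expected both breaking bonds to be stretched at that point. It thought that the two need not break in step. The forecaster argued that C9-N2 should be the more advanced of the two, because that bond begins to form the nitrile. It reasoned that N7-N1 should trail, since the departing nitrogen pair would already be strongly bound to itself. The forecaster expected the nitrogen-nitrogen distance to come out slightly shorter than the carbon-nitrogen distance.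

Now the questions go to the calculation, one at a time. Does the path have a resting point along the way? The path has a single stage.

An energy needs a convention before it means anything. Unless something else is named, an energy here is an electronic energy at ωB97M-V/def2-TZVP on geometries from B3LYP-D3(BJ)/def2-SVP in the gas phase and a barrier is counted from the minimum at the reactant end of the path. What does the step cost from end to end? The balance of the step is a reaction energy that comes to 26.0 kcal/mol in electronic energy between the minima at the two ends of the path at ωB97M-V/def2-TZVP//B3LYP-D3(BJ)/def2-SVP in the gas phase. And the pass between the two ends, how high is that? The climb comes out as a barrier of 50.7 kcal/mol in electronic energy above the minimum at the reactant end of the path at ωB97M-V/def2-TZVP//B3LYP-D3(BJ)/def2-SVP in the gas phase. The blind forecast of 38.0 kcal/mol for the barrier in electronic energy above the minimum at the reactant end of the path at ωB97M-V/def2-TZVP//B3LYP-D3(BJ)/def2-SVP in the gas phase came out 12.7 kcal/mol too low.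

Next comes the geometry of the saddle point, one breaking bond at a time. The path opens with a C9-N2 distance of 1.36 Å at the reactant end of the path, and the optimised saddle structure has a C9-N2 distance of 1.81 Å at the transition state. The forecast of 2.10 Å for C9-N2 came out 0.29 Å too long.

What of the nitrogen-nitrogen bond? The same two points of the path give an N7-N1 distance of 1.32 Å at the reactant end of the path, and then an N7-N1 distance of 2.12 Å at the transition state. The forecast of 1.95 Å for N7-N1 came out 0.17 Å too short.

Lengths say where the atoms stand, and the next need is a measure of the bonding itself. Bond orders are Wiberg bond orders in the IAO basis and charges are IAO charges, at B3LYP-D3(BJ)/def2-SVP. How much of each breaking bond remains at the saddle point? The bond order of N7-N1 at the transition state, 0.36, is smaller than that of C9-N2, 0.52. And what of the two bonds that end up multiple? The saddle structure has a bond order of 1.90 for C9-N5 at the transition state and a bond order of 2.49 for N1-N2.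

Has charge moved on the nitrogens? At the methylated nitrogen the path runs from N7 with a charge of 0.15 e at the reactant end of the path to N7 with a charge of -0.18 e at the transition state. On the departing pair there is N2 with a charge of -0.22 e at the reactant end of the path, and then N2 with a charge of -0.08 e at the transition state.

How far have the two breaking bonds come, counted against their whole change? C9-N2 stands at 62% of its change in bond order. N7-N1 stands at 73% of its change in bond order. The forecast that C9-N2 would be the more advanced of the two, with N7-N1 trailing, does not hold. The two breaking bonds have made 67% of their change in bond order on average.

On the position of the saddle point along the path: the blind forecast that the transition state would be late holds: this is a late transition state.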